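We put the drawing on the board: `C/[N+:5]([CH2-:6])=[CH:1]\[C:8](C)=O.C/[CH:3]=[CH:2]/C(F)(F)F>>C[N:5]1[CH2:6][C@@H:2](C(F)(F)F)[C@H:3](C)[C@H:1]1[C:8](C)=O`. The forecaster reasoned that the acetyl group on C1 would spread out the negative charge of the ylide. C6 should then be the more nucleophilic, more carbanion-like end, it thought, but this is probably mistaken: in such an ylide that end is usually the enolate-like carbon, here C1.

The step drawn here, read from left to right, is a 1,3-dipolar cycloaddition of an azomethine ylide to an alkene. Partner A is `[CH2-:6]/[N+:5](C)=[CH:1]/[C:8](C)=O`, which bears C1, N5, C6 and C8, and partner B is `C/[CH:3]=[CH:2]/C(F)(F)F`, which bears C2 and C3.

Let us read the drawing slowly. N5 carries the positive charge and stands between C1 and C6, and C6 carries the negative charge as drawn. C1 bears the acetyl group, whose carbonyl carbon is C8. C2 bears the trifluoromethyl group and C3 bears the methyl group. C1-C3 and C6-C2 form. The product holds a five-membered ring with one nitrogen in it.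

Back to the forecaster's line of thought. The forecaster argued that the trifluoromethyl group would pull electron density out of the alkene. It reasoned that the greatest electron deficiency would sit at C2, next to that group, but this is probably mistaken: such a group usually leaves the far alkene carbon, here C3, the more electron-poor. The forecaster concluded that C6-C2 would be clearly the shorter distance at the transition state. C1-C3, at the more substituted carbon of the ylide, should stay the longer one. Both distances should still lie well beyond a formed single bond. The forecaster concluded that the transition state would be central on the path. The forecaster judged that the ylide would be stabilized and the alkene only mildly activated. Free energy should also penalize bringing two molecules together. From these points the forecaster reasoned toward its figure for the barrier.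

Now we turn to the computed saddle point, which is exo, has the acetyl carbonyl group s-cis to the reacting double bond beside it and carries a single imaginary frequency of 305i cm-1. Endo and exo go by the alkene's methyl group here, and not by its trifluoromethyl group. At the acetyl end, the optimised structure has C1-C3 at 2.45 Å at the transition state, and the path closes with C1-C3 at 1.54 Å at the product end of the path. The blind forecast of 2.42 Å for C1-C3 at the transition state is 0.03 Å shorter than the calculated value and counts as a hit. Turning to the methylene end, we read C6-C2 at 2.29 Å and C6-C2 at 1.56 Å at the product end of the path. The blind forecast of 2.18 Å for C6-C2 at the transition state is 0.11 Å shorter than the calculated value and counts as a hit.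

How far have the new bonds come? The bond orders are of Wiberg's kind, in the IAO basis and the charges are IAO charges, at B3LYP-D3(BJ)/def2-SVP. The structure has C1-C3 with a bond order of 0.27 at the transition state and C6-C2 with a bond order of 0.31. C1-C3 has made 27% of its change in bond order, and C6-C2 has made 32% of its change in bond order. On average the two forming bonds stand at 30% of their change in bond order. The blind forecast that the transition state would be central does not hold: the transition state is early.

We can stay with this structure a moment. At the transition state, C6-C2 and C1-C3 are about equally far along, and the calculation assigns a synchronicity of 0.92 at the transition state. Along the path the bonds change in one stage. Among the bonds already drawn, the saddle point has C3-C2 with a bond order of 1.54 at the transition state, C1-C8 with a bond order of 1.15 and C6-N5 with a bond order of 1.39. Partner A has given up 0.13 e of charge at the transition state, and partner B has taken up 0.13 e of charge at the transition state.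

What does reaching this structure cost? The setting, unless another is named: free energy (harmonic, 1 atm), ωB97M-V/def2-TZVP//B3LYP-D3(BJ)/def2-SVP, the gas phase, with a barrier measured from the separated molecules. We begin with the price of deforming the partners. The electronic distortion energy of partner A at B3LYP-D3(BJ)/def2-SVP in the gas phase, 8.7 kcal/mol, and that of partner B, 9.2 kcal/mol, are about the same. The calculation sets against this an electronic interaction energy of -20.5 kcal/mol between the two distorted partners at the transition state at B3LYP-D3(BJ)/def2-SVP in the gas phase. The whole step, read from left to right, comes with a reaction energy that comes to -44.7 kcal/mol between the separate, relaxed molecules of the two sides, in free energy (harmonic, 1 atm) at ωB97M-V/def2-TZVP//B3LYP-D3(BJ)/def2-SVP in the gas phase.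

Now the climb itself. Keeping the structures of the saddle point and of the minima on both sides as B3LYP-D3(BJ)/def2-SVP gave them, the barrier in free energy (harmonic, 1 atm) above the separated molecules in the gas phase is 12.3 kcal/mol at B3LYP-D3(BJ)/def2-SVP, 17.6 kcal/mol at B3LYP-D3(BJ)/def2-TZVP, 13.9 kcal/mol at ωB97X-D/def2-SVP, 18.5 kcal/mol at ωB97X-D/def2-TZVP and 16.9 kcal/mol at ωB97M-V/def2-TZVP. The blind forecast of 24.0 kcal/mol for the barrier in free energy (harmonic, 1 atm) above the separated molecules at ωB97M-V/def2-TZVP//B3LYP-D3(BJ)/def2-SVP in the gas phase lies 7.1 kcal/mol over the calculated value.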